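`CC(=O)[C:4]#[N+:7][O-:3].CC/[CH:5]=[CH:1]\C`

Ring of five atoms where the bonds change: C4, C1, C5, O3, N7, taken in that order around the ring. Three of those atoms, C4, N7 and O3, form a chain in `CC(=O)[C:4]#[N+:7][O-:3]`. C4 is triply bonded to N7, N7 carries the formal positive charge, and O3, singly bonded to N7, carries the formal negative charge. C4 has one substituent, an acetyl group, attached through its carbonyl carbon. The other two ring atoms, C1 and C5, are the double-bond carbons of `CC/[CH:5]=[CH:1]\C`. Each holds one hydrogen. C1 carries a methyl group, C5 an ethyl group, and these two groups are drawn on the same side of the double bond.

Now what happens at these atoms. Two new bonds form in this step, C4-C1 and O3-C5, so the two ends of the chain are tied to the two ends of the double bond and a ring closes. C4-N7 drops from a triple to a double bond, and C1-C5 drops to a single bond. The link between N7 and O3 is drawn as a single bond in reactant and product alike. The formal charges on N7 and O3 are gone in the product, which is neutral as drawn.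

The product is `CC[C@@H:5]1[O:3][N:7]=[C:4](C(C)=O)[C@@H:1]1C`, a five-membered ring with the oxygen and the nitrogen side by side. Walking round from O3: N7, C4, C1, C5, and back to O3. The acetyl group stays on C4, now a ring carbon, and its carbonyl is drawn unchanged. The methyl group ends up on C1, between C4 and C5, and the ethyl group on C5, next to O3. C1 and C5 each keep their hydrogen and are drawn as stereocentres.

This reaction's class has a card, which rests on 43 reactions of our own computing; each is, as drawn, a 1,3-dipolar cycloaddition of a nitrile oxide to an alkene, and has a path that joins its two ends; all of them pair a nitrile oxide with a (Z)-1,2-disubstituted alkene, and vary in the group on the nitrile oxide's carbon and in the (Z) group across the double bond from the methyl group. A barrier counts from the separated molecules; all energies are electronic, at ωB97M-V/def2-TZVP//B3LYP-D3(BJ)/def2-SVP in the gas phase. On the card the middle eight tenths of the barriers run from 7.0 kcal/mol to 14.9 kcal/mol, around a median of 10.3 kcal/mol. Tried on its own members, each left out in turn, the median of the others misses the calculated barrier by 2.7 kcal/mol on the mean; 37% of these estimates lie within two kcal/mol. The card's estimate for this reaction, made without it, comes to 10.3 kcal/mol. The barrier from the calculation itself is 9.6 kcal/mol. This barrier lies inside the span in which eight of ten of the card's barriers lie. The estimate is 0.7 kcal/mol too high; this miss is smaller than the card's mean error, 2.7 kcal/mol. At the saddle point, C4-C1 measures 2.18 Å to 2.34 Å in eight of ten of the card's reactions, 2.25 Å by the card's estimate and 2.24 Å in the calculation; O3-C5 measures 2.32 Å to 2.65 Å in eight of ten of the card's reactions, 2.47 Å by the card's estimate and 2.60 Å in the calculation. The saddle point is early, judged by how far the bond changes have come.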